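Let us put `C=[C:1]([CH:8]=O)/[C:7](N)=[CH:4]\C` on the board and read it as drawn. C1 carries a terminal methylene group through a double bond, the formyl carbon C8, and C7. C7 bears the amino group and is double-bonded to C4, and C4 holds a methyl group and a hydrogen. The product we want is `C=[C:1]=[C:7](N)[CH:4](C)[CH:8]=O`. There the formyl group sits on C4, and C1 has become the middle carbon of a cumulated pair of double bonds.

What has to happen to get there? C1-C8 breaks and C8-C4 forms, so the formyl group walks from one end of the C1, C7, C4 chain to the other end. Along the way C7-C1 rises to a double bond and C7-C4 drops to a single bond. At the saddle point the reacting atoms C1, C7, C4 and C8 form a ring of four atoms.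

Now we need an energy, and with it a convention. For everything on this board, energies are given in electronic energy at B3LYP-D3(BJ)/def2-SVP in the gas phase, unless something else is named, and a barrier is counted from the minimum at the reactant end of the path. The saddle point and the minima on both sides of it are optimised at that level, and every further level we write down is a single point on those geometries.

How high is the climb for the formyl shift at the geometry's own level? The calculation gives a barrier of 55.6 kcal/mol in electronic energy above the minimum at the reactant end of the path at B3LYP-D3(BJ)/def2-SVP in the gas phase. And where does the allene product end up relative to the start? We find a reaction energy in electronic energy between the minima at the two ends of the path at B3LYP-D3(BJ)/def2-SVP in the gas phase that comes to 16.2 kcal/mol.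

What remains when we take out the dispersion term and keep everything else? For the climb we then write a barrier of 55.2 kcal/mol in electronic energy above the minimum at the reactant end of the path at B3LYP/def2-SVP//B3LYP-D3(BJ)/def2-SVP in the gas phase. As for the term itself, at B3LYP-D3(BJ)/def2-SVP, in electronic energy, the D3(BJ) dispersion term moves the barrier, counted from the minimum at the reactant end of the path, by 0.4 kcal/mol, which counts as about the same. The two ends of the path are then separated by a reaction energy in electronic energy between the minima at the two ends of the path at B3LYP/def2-SVP//B3LYP-D3(BJ)/def2-SVP in the gas phase that comes to 15.6 kcal/mol.

Which numbers does the third level on our list put on the board? Here the computed climb is a barrier of 56.9 kcal/mol in electronic energy above the minimum at the reactant end of the path at ωB97M-V/def2-TZVP//B3LYP-D3(BJ)/def2-SVP in the gas phase. For the ends of the path we note a reaction energy in electronic energy between the minima at the two ends of the path at ωB97M-V/def2-TZVP//B3LYP-D3(BJ)/def2-SVP in the gas phase that comes to 14.5 kcal/mol. Against the geometry's own level, going from B3LYP-D3(BJ)/def2-SVP to ωB97M-V/def2-TZVP//B3LYP-D3(BJ)/def2-SVP, in electronic energy in the gas phase, raises the barrier, counted from the minimum at the reactant end of the path, by 1.3 kcal/mol.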